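`CC[C:3]#[N+:6][CH2-:2].C[C:5](C)=[CH:1]OC(F)(F)F>>CC[C:3]1=[N:6][CH2:2][C@@H:1](OC(F)(F)F)[C:5]1(C)C`

`CC[C:3]#[N+:6][CH2-:2].C[C:5](C)=[CH:1]C(F)(F)F>>CC[C:3]1=[N:6][CH2:2][C@@H:1](C(F)(F)F)[C:5]1(C)C`

One class holds both reactions shown: taken from left to right as drawn, either one is a 1,3-dipolar cycloaddition of a nitrile ylide to an alkene.

The single change between the two structures is one group: a trifluoromethoxy group, attached through its oxygen atom, in the trifluoromethoxy member, and a trifluoromethyl group, attached through its carbon atom, in the trifluoromethyl member. On the left-hand side of each reaction stand two separate molecules. One is the same in both members: the nitrile ylide, with a positive formal charge on N6, a negative formal charge on the methylene end C2, and a carbon-nitrogen triple bond from N6 to C3. The other is the alkene, whose double bond joins C1 to C5; C5 carries two methyl groups. On the right-hand side stands one neutral molecule, with a five-membered ring of C1, C2, N6, C3 and C5. Two bonds are new there: C3-C5 forms and C2-C1 forms. C1-C5 drops to a single bond, the carbon-nitrogen triple bond is a double bond in the ring, and both formal charges are gone. On each side the changed group stands on C1, itself an atom whose bonds change: an alkene carbon on the left, a ring carbon bonded to C2 and C5 on the right.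

Either member's reaction energy is a difference between the separate, relaxed molecules of the two sides: right-hand side less left-hand side; only the level changes; the reaction energies stay electronic and in the gas phase; reactants and products keep the structures optimised at B3LYP-D3(BJ)/def2-SVP, at whichever level their energy is computed; lower means more negative or less positive, and a lower member is named only where the two differ by more than 1.0 kcal/mol. At B3LYP-D3(BJ)/def2-SVP, -70.1 kcal/mol is computed as the reaction energy of the trifluoromethoxy member, -72.2 kcal/mol as that of the trifluoromethyl member: a difference of 2.1 kcal/mol, and the trifluoromethyl member lies lower. Taken at ωB97M-V/def2-TZVP, the reaction energy is -77.6 kcal/mol in the trifluoromethoxy member's case and -78.4 kcal/mol in the trifluoromethyl member's, 0.8 kcal/mol from each other: no lower member is named. On paper, the trifluoromethyl member's reaction forwards and the trifluoromethoxy member's backwards add up to an exchange, whose energy is the trifluoromethyl member's reaction energy less the trifluoromethoxy member's. As the level changes, the trifluoromethoxy member's reaction energy shifts by -7.5 kcal/mol, the trifluoromethyl member's by -6.2 kcal/mol; that takes the difference from -2.1 kcal/mol to -0.8 kcal/mol: a change of 1.3 kcal/mol. In this class, where 328 pairs of 315 reactions are counted, the median sizes are 6.4 kcal/mol for the shift of a reaction energy and 0.5 kcal/mol for the change of a difference; in eight pairs out of ten the change stays at 1.1 kcal/mol or less; of 225 pairs with a lower member at B3LYP-D3(BJ)/def2-SVP, that member is still the lower at ωB97M-V/def2-TZVP in 201, the other one in none, and the call is too close in 24; this pair is one of the pairs counted for the class. Looking ahead to the next pair of this class, the difference at B3LYP-D3(BJ)/def2-SVP is kept as the estimate at ωB97M-V/def2-TZVP, with 1.1 kcal/mol either way covering eight cases out of ten; the lower member stays the lower in 201 of 225 pairs that can be ranked; for a single reaction energy the median shift is 6.4 kcal/mol: at least twice a difference's 0.5 kcal/mol; whether either level is right in itself, these counts do not say. For this pair the rule is off by 1.3 kcal/mol, a miss outside the 1.1 kcal/mol that covers eight pairs in ten; the trifluoromethyl member lies lower at B3LYP-D3(BJ)/def2-SVP, while at ωB97M-V/def2-TZVP no lower member can be named.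

How often such an estimate holds was counted on some computed cases of the class; for further cases it may hold less often.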